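`COC(=O)[C@H]1[C@H]([N+](=O)[O-])[C@H:2]2[CH:9]=[N:5][C@@H:7]1[N:6]=[N:1]2`

Which number should I quote as the barrier when this bridged ring loses its nitrogen?

Start with the drawing. The two reacting ring carbons are C2 and C7, and each carries one atom of the azo bridge, N1 on C2 and N6 on C7. C2 stands next to the carbon that bears the nitro group, and C7 stands next to the carbon that bears the ester group. C2 also holds C9, which is double-bonded to N5, and N5 is bonded to C7. The step as drawn runs `COC(=O)[C@H]1[C@H]([N+](=O)[O-])[C@H:2]2[CH:9]=[N:5][C@@H:7]1[N:6]=[N:1]2>>COC(=O)[C@H]1[C@H]([N+](=O)[O-])[CH:2]=[CH:9][N:5]=[CH:7]1.[N:1]#[N:6]`. The step drawn here, read from left to right, is a retro-Diels-Alder loss of dinitrogen from the bridged adduct of an azine and an alkene or allene. C2-N1 and N6-C7 break, and N1-N6 rises to a triple bond. C2-C9 and C7-N5 rise to double bonds, and N5-C9 drops to a single bond. The ring that remains has six atoms.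

The forecaster reasoned that the two carbon-nitrogen single bonds would be weak beside the triple bond of dinitrogen. It thought the ring left behind would gain conjugation between its two double bonds. The forecaster judged the nitro and ester groups to be spectators for the driving force. From the structures one would therefore expect a step that runs downhill. The forecaster argued that the transition state would already feel much of the stabilization of the departing nitrogen. It expected the bicycle to hold the orbitals aligned for the bond breaking. It expected the nitro and ester groups to raise the barrier slightly by making the diene fragment electron poor.

How high is the climb in the calculation? Unless something else is named, an energy here is an electronic energy at ωB97M-V/def2-TZVP on geometries from B3LYP-D3(BJ)/def2-SVP in the gas phase and a barrier is counted from the reactant at its lowest located minimum. The place to begin is the bare electronic energy, and the calculation assigns the step a 9.7 kcal/mol barrier at ωB97M-V/def2-TZVP//B3LYP-D3(BJ)/def2-SVP in the gas phase, in electronic energy, above the reactant at its lowest located minimum. The blind forecast of 17.0 kcal/mol for the barrier in electronic energy above the reactant at its lowest located minimum at ωB97M-V/def2-TZVP//B3LYP-D3(BJ)/def2-SVP in the gas phase lies 7.3 kcal/mol over the calculated value.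

Now take the kinds of energy one at a time, starting from that bare value. The next rung is a 7.9 kcal/mol barrier at ωB97M-V/def2-TZVP//B3LYP-D3(BJ)/def2-SVP in the gas phase, in electronic energy with zero-point energy, above the reactant at its lowest located minimum. At B3LYP-D3(BJ)/def2-SVP in the gas phase, electronic energy with zero-point energy in place of electronic energy lowers the barrier, counted from the reactant at its lowest located minimum, by 1.8 kcal/mol. The enthalpy of activation is the heat content of the transition state minus that of the reactant, which is the electronic difference with the zero-point, thermal and pressure-volume terms included. With that definition the step has an 8.1 kcal/mol barrier at ωB97M-V/def2-TZVP//B3LYP-D3(BJ)/def2-SVP in the gas phase, in enthalpy, above the reactant at its lowest located minimum. The following rung is a 7.7 kcal/mol barrier at ωB97M-V/def2-TZVP//B3LYP-D3(BJ)/def2-SVP in the gas phase, in free energy (harmonic, 1 atm), above the reactant at its lowest located minimum. At B3LYP-D3(BJ)/def2-SVP in the gas phase, free energy (harmonic, 1 atm) in place of electronic energy lowers the barrier, counted from the reactant at its lowest located minimum, by 2.0 kcal/mol. Treating the low modes separately yields a 7.7 kcal/mol barrier at ωB97M-V/def2-TZVP//B3LYP-D3(BJ)/def2-SVP in the gas phase, in free energy (low modes after Grimme, 1 atm), above the reactant at its lowest located minimum. Changing only the standard state brings a 7.7 kcal/mol barrier at ωB97M-V/def2-TZVP//B3LYP-D3(BJ)/def2-SVP in the gas phase, in free energy (harmonic, 1 M), above the reactant at its lowest located minimum. Making both changes at once leads to a 7.7 kcal/mol barrier at ωB97M-V/def2-TZVP//B3LYP-D3(BJ)/def2-SVP in the gas phase, in free energy (low modes after Grimme, 1 M), above the reactant at its lowest located minimum.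

Where does the step lead? The step has a -36.6 kcal/mol reaction energy at ωB97M-V/def2-TZVP//B3LYP-D3(BJ)/def2-SVP in the gas phase, in electronic energy, between the minima at the two ends of the path. The path also carries a -35.7 kcal/mol reaction energy at B3LYP-D3(BJ)/def2-SVP in the gas phase, in electronic energy, between the minima at the two ends of the path. The departure of dinitrogen brings a -35.4 kcal/mol reaction energy at ωB97M-V/def2-TZVP//B3LYP-D3(BJ)/def2-SVP in the gas phase, in electronic energy, between the separate, relaxed molecules of the two sides. The blind forecast of -52.0 kcal/mol for the reaction energy in electronic energy between the separate, relaxed molecules of the two sides at ωB97M-V/def2-TZVP//B3LYP-D3(BJ)/def2-SVP in the gas phase lies 16.6 kcal/mol under the calculated value.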